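Nothing can be weighed until the drawing is on the table, and here it is: `COC[C:3](=[O:4])/[CH:6]=[C:9](/C)[O:8][CH:5]=O>>COC/[C:3]([O:4][CH:5]=O)=[CH:6]/[C:9](C)=[O:8]`. The forecaster thought that the two sides were one skeleton with the formyl group on a different oxygen. As drawn, from left to right, this step is a 1,5-shift of an acyl group between the two oxygens of an enol ester of a 1,3-dicarbonyl compound.

Which atoms carry what, and which bonds must change? In the reactant the formyl carbon C5 sits on O8, and O8 sits on C9, which also bears a methyl group. O4 is the ketone oxygen on C3, and C3 bears the methoxymethyl group. C6 links C3 and C9. In the product the O4-C5 bond has formed and the O8-C5 bond is lost. C3-C6 rises to a double bond, and so does C9-O8, while O4-C3 and C6-C9 each drop to a single bond.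

That much the drawing fixes. How the change runs and what it costs stay open, and at this stage there is only expectation to go on. The forecaster reasoned that a methoxymethyl group on one end and a methyl group on the other were too alike to separate the two sides in energy. The forecaster concluded that the transition state would be central. The forming and breaking bonds should be comparable in length. It expected the forming bond to be somewhat the longer of the two. The forecaster reasoned that the small formyl carbon should help keep the cost down. The forecaster argued that a neutral carbonyl oxygen as the attacker should still exact a price. It reasoned that the leaving oxygen would depart within a conjugated fragment.

Now the tests, one at a time. Does a saddle point connect the two ends at all? The optimised structure has a single imaginary frequency of 356i cm-1.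

How long is the bond that must break? Its length runs from O8-C5 at 1.36 Å at the reactant end of the path to O8-C5 at 1.70 Å at the transition state. The forecast of 1.86 Å for O8-C5 is 0.16 Å longer than the calculated value.

And the bond that must form? The optimised structures place O4-C5 at 1.37 Å at the product end of the path beside O4-C5 at 1.68 Å at the transition state. The forecast of 1.92 Å for O4-C5 is 0.24 Å longer than the calculated value. O4-C5 at the transition state, 1.68 Å, and O8-C5, 1.70 Å, are about the same.

Lengths alone leave open how much of each bond has changed, and a sceptic wants a second measure. Charges are IAO charges and bond orders are Wiberg bond orders in the IAO basis, at B3LYP-D3(BJ)/def2-SVP. What do the two partial bonds hold? The computed structure has O4-C5 with a bond order of 0.54 at the transition state and O8-C5 with a bond order of 0.51. In the chain stand C3-C6 with a bond order of 1.38 and C9-O8 with a bond order of 1.40. Beside them stand O4-C3 with a bond order of 1.37 and C6-C9 with a bond order of 1.34. Put as progress, O4-C5 has made 52% of its change in bond order, and O8-C5 has made 51% of its change in bond order. The same structure carries a synchronicity of 0.99 at the transition state. The blind forecast that the transition state would be central holds: the saddle point is central.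

How do the two bonds relate along the path? At the transition state, O4-C5 and O8-C5 are about equally far along, and along the path O4-C5 and O8-C5 change together. Along the path the bonds change in one stage. What does the imaginary mode itself move? Of the stretching of the two forming and breaking bonds in the imaginary mode, O4-C5 makes up 47%.

Does charge shift on the atoms at the centre of the change? For the moving carbon, the calculation sets 0.42 e on C5 at the reactant end of the path beside 0.42 e on C5 at the transition state. The oxygen taking the group shows -0.42 e on O4 at the reactant end of the path and -0.37 e on O4 at the transition state. The oxygen giving it up shows -0.31 e on O8 at the reactant end of the path and -0.37 e on O8 at the transition state.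

Only the cost remains to be asked about. The level is ωB97M-V/def2-TZVP//B3LYP-D3(BJ)/def2-SVP in the gas phase and the energies are given in electronic energy, unless something else is named; a barrier is counted from the minimum at the reactant end of the path. Do the two ends differ in energy? The computed answer is a reaction energy in electronic energy between the minima at the two ends of the path at ωB97M-V/def2-TZVP//B3LYP-D3(BJ)/def2-SVP in the gas phase that comes to 0.7 kcal/mol.

Does a surrounding medium move the height of the saddle point? Going from the gas phase to the SMD (solvation model based on density) continuum model of acetonitrile at B3LYP-D3(BJ)/def2-SVP, in electronic energy, moves the barrier, counted from the reactant at its lowest located minimum, by 0.9 kcal/mol, which counts as about the same. Going from the gas phase to the SMD (solvation model based on density) continuum model of toluene at B3LYP-D3(BJ)/def2-SVP, in electronic energy, moves the barrier, counted from the reactant at its lowest located minimum, by 0.8 kcal/mol, which counts as about the same.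

And how high is the barrier itself, asked of more than one functional? On the geometries optimised at B3LYP-D3(BJ)/def2-SVP, the saddle point's and those of the minima on both sides, the barrier in electronic energy above the minimum at the reactant end of the path in the gas phase comes to 11.6 kcal/mol at B3LYP-D3(BJ)/def2-SVP, 10.5 kcal/mol at B3LYP/6-31G(d), 11.2 kcal/mol at B3LYP-D3(BJ)/6-31G(d), 9.8 kcal/mol at PBE0-D3(BJ)/def2-TZVP and 12.8 kcal/mol at ωB97M-V/def2-TZVP. The blind forecast of 22.0 kcal/mol for the barrier in electronic energy above the minimum at the reactant end of the path at ωB97M-V/def2-TZVP//B3LYP-D3(BJ)/def2-SVP in the gas phase lies 9.2 kcal/mol over the calculated value.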